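In `O=[C:9]=[C:6](F)F.CCC[C:7]#[C:2]CC>>CCC[C:7]1=[C:2](CC)[C:9](=O)[C:6]1(F)F`, C6 carries two fluorine atoms and is doubly bonded to C9, which is in turn doubly bonded to an oxygen atom; across the triple bond of the other molecule, C7 bears a propyl group and C2 an ethyl group. As drawn, from left to right, this step is a [2+2] cycloaddition of a ketene with an alkyne to a cyclobutenone. Partner A is `O=[C:9]=[C:6](F)F`, which bears C6 and C9, and partner B is `CC[C:2]#[C:7]CCC`, which bears C2 and C7. Two bonds form, C6-C7 and C9-C2. As drawn, C6-C9 drops to a single bond, and C2-C7 goes from a triple to a double bond. The product as drawn holds a four-membered ring.

Do the two new bonds develop in unison, or does one of them run ahead? Which partner gives electrons, and what does each partner pay to reach the saddle point? In what comes next, charges are IAO charges and bond orders are Wiberg bond orders in the IAO basis. The optimised transition state has lengths of 2.76 Å for C6-C7 and 1.97 Å for C9-C2 at the transition state. How far has each bond come? The bond order of C6-C7 at the transition state, 0.06, is smaller than that of C9-C2, 0.34. C6-C7 has made 6% of its change in bond order at the transition state, and C9-C2 has made 32% of its change in bond order. For the sequence, along the path C9-C2 changes before C6-C7, and the path runs in two stages through a single transition state, with no minimum between them. Where does this point lie between the two ends of the path? The transition state is early. As for the electrons, partner B has given up 0.27 e of charge at the transition state, and partner A has taken up 0.27 e of charge at the transition state.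

Energies now enter, and this is the setting, unless another is named: electronic energy, B3LYP-D3(BJ)/def2-SVP, the gas phase, with a barrier measured from the complex of the two partners. What does it cost to bend each partner into shape? The electronic distortion energy of partner A at B3LYP-D3(BJ)/def2-SVP in the gas phase, 14.8 kcal/mol, is larger than that of partner B, 2.9 kcal/mol. Against that cost stands an electronic interaction energy of -20.7 kcal/mol between the two distorted partners at the transition state at B3LYP-D3(BJ)/def2-SVP in the gas phase. How high is the step, then? The calculation gives a barrier of 3.9 kcal/mol above the complex of the two partners, in electronic energy at B3LYP-D3(BJ)/def2-SVP in the gas phase. Where does the step end? It closes with a reaction energy that comes to -69.2 kcal/mol between the minima at the two ends of the path, in electronic energy at B3LYP-D3(BJ)/def2-SVP in the gas phase.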